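`C[C:8]1=[N:3]C[CH2:1]O1`

Student: If I read a barrier for this hydrogen shift in one paper and another figure elsewhere, how much does the number move when only the level changes?

Tutor: Begin with the ring of atoms in which the bonds change. At the saddle point the reacting atoms close a ring of four: C1, the hydrogen H1 that it carries, the nitrogen N3, and the carbon that joins C1 to N3. Now look at the whole step, `C[C:8]1=[N:3]C[CH2:1]O1>>C[C:8]1=[O+][CH-:1]C[NH:3]1`. In the reactant `C[C:8]1=[N:3]C[CH2:1]O1` the atom C1 is a ring carbon next to the ring oxygen, and N3 is doubly bonded to C8, the carbon that bears the methyl group. In the course of the step C1-H1 breaks. N3-H1 forms. The product `C[C:8]1=[O+][CH-:1]C[NH:3]1` is drawn with a negative formal charge on C1 and a positive one on the oxygen, which is now drawn doubly bonded to C8, while C8-N3 drops to a single bond.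

The saddle point and the two minima beside it were optimised at B3LYP-D3(BJ)/def2-SVP. Every other level is a single point on those same structures. That leaves three questions open. How high is the barrier at the level that found the geometries? What do the other levels make of it? And what is the part of the dispersion term?

One convention comes before any number: energies are given in electronic energy at B3LYP-D3(BJ)/def2-SVP in the gas phase, unless something else is named, and a barrier is counted from the minimum at the reactant end of the path.

For the hydrogen shift from C1 to N3 the calculation gives a barrier of 81.5 kcal/mol in electronic energy above the minimum at the reactant end of the path at B3LYP-D3(BJ)/def2-SVP in the gas phase. For the next level, which keeps the functional and the basis set, it gives a barrier of 81.7 kcal/mol in electronic energy above the minimum at the reactant end of the path at B3LYP/def2-SVP//B3LYP-D3(BJ)/def2-SVP in the gas phase. With the other functional and its own basis set, it gives a barrier of 84.3 kcal/mol in electronic energy above the minimum at the reactant end of the path at M06-2X/def2-TZVP//B3LYP-D3(BJ)/def2-SVP in the gas phase.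

The two ends of the path get a paragraph of their own. At the level of the geometries the calculation gives a reaction energy of 59.3 kcal/mol in electronic energy between the minima at the two ends of the path at B3LYP-D3(BJ)/def2-SVP in the gas phase. The next level gives a reaction energy of 59.5 kcal/mol in electronic energy between the minima at the two ends of the path at B3LYP/def2-SVP//B3LYP-D3(BJ)/def2-SVP in the gas phase. The third gives a reaction energy of 64.8 kcal/mol in electronic energy between the minima at the two ends of the path at M06-2X/def2-TZVP//B3LYP-D3(BJ)/def2-SVP in the gas phase.

Now the shifts, in the same order of levels. As for the dispersion term, at B3LYP-D3(BJ)/def2-SVP, in electronic energy, the D3(BJ) dispersion term moves the barrier, counted from the minimum at the reactant end of the path, by 0.2 kcal/mol, which counts as about the same. As for the change of functional and basis set, going from B3LYP-D3(BJ)/def2-SVP to M06-2X/def2-TZVP//B3LYP-D3(BJ)/def2-SVP, in electronic energy in the gas phase, raises the barrier, counted from the minimum at the reactant end of the path, by 2.8 kcal/mol.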